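What can be read off `N[C:3](=O)[CH2:7][N:6](N)[N:4]=O` as drawn? C3 is a carbonyl carbon that bears an amino group and the methylene carbon C7. C7 is bonded to N6, and N6 carries an amino group of its own and the nitroso nitrogen N4. The chain C3, C7, N6, N4 holds all the reacting atoms.

Which bonds change? The products are `N[N:6]=[CH2:7]` and `N[C:3](=O)[N:4]=O`. C3-N4 forms. C7-C3 breaks and N6-N4 breaks. C7-N6 rises to a double bond. At the transition state the reacting atoms form a ring of four atoms.

What would one expect from the structures alone? The forecaster reasoned that an exchange of bonds within so small a ring should be costly. It reasoned that the attack of a nitrogen lone pair on a carbonyl carbon would soften this cost only somewhat. The forecaster thought that the amino group on N6 would stabilise the departing fragment, and that the carbonyl oxygen would take up charge. The forecaster pictured N4 approaching C3 only loosely while keeping much of its bond to N6, so it expected the new bond to be long. The forecaster argued that C7-C3 should be strongly stretched, since both carbons would be rehybridising. It therefore expected the carbon-carbon cleavage to be further along than the formation of the new bond.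

The RGD1 data set reports no path followed from this saddle point at a DFT level; it assigned the saddle point to this reaction with a trained classifier. The saddle point and the energies are the set's: electronic energies at B3LYP-D3/TZVP in the gas phase, each side as the set optimised it, each molecule on its own. Ours, at B3LYP-D3(BJ)/def2-SVP on the set's geometries, are the bond orders (Wiberg, IAO basis) and the IAO charges.

How long are the changing bonds at the saddle point? The optimised structure has 2.00 Å for C3-N4 and 1.91 Å for C7-C3 and 2.08 Å for N6-N4 at the transition state. For the new bond, the forecast of 1.85 Å for C3-N4 was 0.15 Å too short, which counts as a hit. The forecast of 2.15 Å for C7-C3 was 0.24 Å too long.

How far has each bond come? By the bond orders, C3-N4 stands at 37% of its change in bond order, and C7-C3 stands at 47% of its change in bond order. On this pair of bonds: the blind forecast that C7-C3 would be further along than C3-N4 at the transition state has the numbers leaning in its favour: they put C7-C3 ahead, though not by enough on every measure for a firm call. The nitrogen-nitrogen bond is the third to ask about: N6-N4 stands at 73% of its change in bond order at the transition state. N4 thus keeps less of its bond to N6 than the forecaster pictured. Set beside the new bond, at the transition state, N6-N4 is further along than C3-N4. Likewise, N6-N4 is further along than C7-C3 at the transition state.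

Where does the saddle point stand between the two sides? In the calculation, the three forming and breaking bonds have made 52% of their change in bond order on average at the transition state, and the transition state is central.

How high is the barrier? The calculation finds a 55.8 kcal/mol barrier above the reactant. As to this height, the blind forecast of 47.0 kcal/mol for the barrier was 8.8 kcal/mol too low.

How do the two sides compare? The two products give a reaction energy that comes to 30.2 kcal/mol. The way back has a reverse barrier of 25.6 kcal/mol above the separate products.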